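The forecaster could see the structures, the bonds that change, the level and the medium. It could see no number of the calculation. I start from the same place, with the drawing: `C[Si](C)(C)O[C:2](=[CH2:3])[O:4][CH2:8]/[CH:7]=[CH:9]/C(F)(F)F>>C[Si](C)(C)O[C:2]([CH2:3][C@H:9](C(F)(F)F)[CH:7]=[CH2:8])=[O:4]`. As drawn, from left to right, this step is a Claisen-type [3,3]-sigmatropic rearrangement of an allyl vinyl or allyl aryl ether, sulfide or amine.

I read the left side. A trimethylsilyloxy group sits on C2. C2 is double-bonded to the methylene end C3 and single-bonded to O4. O4 carries C8, C8 is joined to C7, and C7 is double-bonded to C9. C9 bears the trifluoromethyl group. Now the right side. C3-C9 forms. O4-C8 breaks. C2-O4 rises to a double bond, and C3-C2 drops to a single bond. C8-C7 rises to a double bond, and C7-C9 drops to a single bond. The reacting atoms are C3, C2, O4, C8, C7 and C9. At the transition state they form a ring of six atoms, a boat: they lie roughly as in the boat form of cyclohexane, not as in its chair form.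

What would someone make of this from the structures alone? The forecaster reasoned that a carbon-oxygen single bond and a carbon-carbon double bond were being traded for a carbon-oxygen double bond and a carbon-carbon single bond. It reasoned that this trade should release a great deal of energy. The forecaster concluded that the transition state should therefore lie early. The forecaster expected C3-C9 to be long at the saddle point. It expected O4-C8 to be only partly stretched. The silyloxy group on C2 should make C3 a stronger nucleophile. The trifluoromethyl group on C9 should make C9 a better acceptor for C3. The boat should cost some energy next to a chair. The forecaster judged that these three effects should be weighed into one figure for the barrier.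

Now the calculation. I want a true saddle point before anything else. The optimised structure has a single imaginary frequency of 469i cm-1.

I take the breaking bond. The calculation opens with an O4-C8 distance of 1.42 Å at the reactant end of the path. Next comes an O4-C8 distance of 1.85 Å at the transition state. The forecast of 1.95 Å for O4-C8 proved 0.10 Å too long, which counts as a hit.

Now the forming bond. The computed product has a C3-C9 distance of 1.55 Å at the product end of the path. The saddle point has a C3-C9 distance of 2.48 Å at the transition state. The forecast of 2.25 Å for C3-C9 proved 0.23 Å too short.

Energy is my next question, and it needs a convention. Unless something else is named, barriers are counted from the minimum at the reactant end of the path and given in electronic energy, in the gas phase, at ωB97M-V/def2-TZVP//B3LYP-D3(BJ)/def2-SVP. The computed step carries a reaction energy that comes to -35.0 kcal/mol in electronic energy between the minima at the two ends of the path at ωB97M-V/def2-TZVP//B3LYP-D3(BJ)/def2-SVP in the gas phase. The climb is what I want most, and the calculation arrives at a barrier that comes to 27.0 kcal/mol in electronic energy above the minimum at the reactant end of the path at ωB97M-V/def2-TZVP//B3LYP-D3(BJ)/def2-SVP in the gas phase. The blind forecast of 22.0 kcal/mol for the barrier in electronic energy above the minimum at the reactant end of the path at ωB97M-V/def2-TZVP//B3LYP-D3(BJ)/def2-SVP in the gas phase proved 5.0 kcal/mol too low.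

I move on to how far each bond has come. The charges are IAO charges and the bond orders are of Wiberg's kind, in the IAO basis, at B3LYP-D3(BJ)/def2-SVP. The two bonds that form and break stand as C3-C9 with a bond order of 0.24 at the transition state and O4-C8 with a bond order of 0.50. Around the ring I find C2-O4 with a bond order of 1.29 and C8-C7 with a bond order of 1.31. The remaining two are C3-C2 with a bond order of 1.48 and C7-C9 with a bond order of 1.57.

Progress is the sharper measure. C3-C9 has made 25% of its change in bond order. O4-C8 has made 47% of its change in bond order. O4-C8 is further along than C3-C9 at the transition state. The imaginary mode gets its own look. O4-C8 makes up 74% of the stretching of the two forming and breaking bonds in the imaginary mode. C3-C9 makes up 26% of the stretching of the two forming and breaking bonds in the imaginary mode.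

Charges come next. The calculation assigns a charge of -0.35 e on O4 at the reactant end of the path, then a charge of -0.44 e on O4 at the transition state. Beside it stands a charge of -0.04 e on C8 at the reactant end of the path, then a charge of -0.10 e on C8 at the transition state.

One thing remains to settle, the look of the transition state. Along the path the bonds change in one stage. On average the two forming and breaking bonds stand at 36% of their change in bond order at the transition state. The blind forecast that the transition state would be early holds: the saddle point is early.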